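I read the groups off the drawing: `C(#N)[C@]1(SC[C@@H](CS1)[N:4](CC)CC)c1ccc(Cl)cc1.O=C([CH2:5][Cl:7])NC>>C1[C@H]([N+:4](CC)([CH2:5]C(NC)=O)CC)CS[C@@](c2ccc(cc2)Cl)(C#N)S1.[Cl-:7]`. N4 carries two ethyl groups and a ring carbon. That ring holds two sulfur atoms, and one of its carbons bears the cyano group and a chlorophenyl group. C5 carries Cl7 and the carbonyl carbon of the amide group. The amide nitrogen bears a hydrogen and a methyl group.

What has to change? N4-C5 forms. C5-Cl7 breaks. The product side shows a positive nitrogen and a chloride ion.

The drawing shows a displacement of halide from an alkyl halide by a tertiary amine.

What should this cost? The forecaster reasoned that only the partners themselves could stabilise the separating charges. The forecaster argued that the carbonyl next to C5 should help carry the charge. It thought the amide hydrogen could lean toward the departing chloride. Both effects should lower the barrier. The ethyl groups on N4 would have to rotate aside. That should raise the barrier and keep the forming bond long. The forecaster expected the chloride to separate a good deal before it gained any stabilisation. The forecaster judged that the breaking bond would be well stretched.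

I fix my references now. In the calculation the reactant side has C5-Cl7 measuring 1.79 Å at the reactant end. The product side has N4-C5 at 1.51 Å at the path's end.

I turn to the saddle point. The optimised structure shows 2.00 Å for N4-C5 and 2.36 Å for C5-Cl7 at the saddle. On the forming bond, the guess of 2.00 Å for N4-C5 was right to the printed digit. The forecast of 2.40 Å for C5-Cl7 ended up 0.04 Å too long.

Next I weigh the two bonds. Wiberg bond orders and charges come from GFN2-xTB. Bond by bond, I find N4-C5 with a bond order of 0.39 in the transition state and C5-Cl7 with a bond order of 0.47.

Which partner gives charge? The substrate has given up charge at the transition state, and the chloroacetamide has taken up charge at the transition state.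

Now the height. The neural network potential OrbMol v2 supplied both geometries and energies. The zero is the complex of both partners, with gas-phase electronic energy, unless said otherwise. The climb comes out as a barrier of 34.5 kcal/mol. The blind forecast of 25.0 kcal/mol for the barrier proved 9.5 kcal/mol too low. The barrier rests on one initial conformer. The potential imitates ωB97M-V with def2-TZVPD.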